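`CC(=O)O/[C:8]([CH3:6])=[CH:2]/[CH:1]=[O:7]`

Notes on this one. Methyl carbon C6 sits on C8, and C8 also carries the acetate oxygen; C8 is double-bonded to C2, which bears one hydrogen and joins the aldehyde carbon C1, with O7 as the carbonyl oxygen. The reaction as drawn: `CC(=O)O/[C:8]([CH3:6])=[CH:2]/[CH:1]=[O:7]>>CC(=O)O[C:8](=[CH2:6])/[CH:2]=[CH:1]\[OH:7]`. As drawn, from left to right, this step is a [1,5] sigmatropic shift of hydrogen from a methyl group, cis to the carbonyl group, to the oxygen of an enone or enal, giving a dienol. Hydrogen H6 moves from methyl carbon C6 to carbonyl oxygen O7: the C6-H6 bond breaks and the O7-H6 bond forms. Along the chain, C6-C8 rises to a double bond, C8-C2 drops to a single bond, C2-C1 rises to a double bond, and C1-O7 drops to a single bond. New in the product `[CH2:6]=[C:8](/[CH:2]=[CH:1]\[OH:7])OC(C)=O`: a methylene end at C6, and a hydroxyl group, O7 with the former H6, on C1. The geometries come from B3LYP-D3(BJ)/def2-SVP; the barriers, electronic energies in the gas phase, count from the reactant at its lowest located minimum. From B3LYP-D3(BJ)/def2-SVP to ωB97M-V/def2-TZVP this step's barrier goes from 27.2 kcal/mol to 29.5 kcal/mol: by +2.3 kcal/mol. In its class the 225 steps computed alike have a median move of +2.9 kcal/mol; between +2.1 kcal/mol and +3.7 kcal/mol fall eight of ten moves: this step lies inside that span. The ωB97M-V/def2-TZVP barrier of a next step computed alike is estimated from its B3LYP-D3(BJ)/def2-SVP barrier by adding the class's median, and 0.8 kcal/mol is the allowance: the sum lay that near in eight of ten or more of the steps counted. Left as they are, this step's two barriers are 2.3 kcal/mol apart; once the median is added the distance is 0.6 kcal/mol (the sum: 30.1 kcal/mol): within the allowance. This step belongs to the 225 steps counted.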